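Let us put the two partners on the board and read them before we touch any energy. Here is the nitrile oxide, `Cl[C:1]#[N+:7][O-:8]`. C1 carries the chlorine, N7 stands next to it with the formal positive charge, and O8 sits at the other end with the formal negative charge. Here is the alkene, `CC(=O)/[CH:9]=[CH:2]/C(F)(F)F`. C9 carries the acetyl group, C2 carries the trifluoromethyl group, and the two groups stand trans across the C2-C9 double bond. Each alkene carbon also keeps one hydrogen.

Each partner offers two reacting ends, C1 and O8 on one side, C2 and C9 on the other. That leaves two pairings. In one pairing C1-C2 forms and O8-C9 forms. The acetyl-bearing carbon then sits at oxygen, and the scheme reads `Cl[C:1]#[N+:7][O-:8].CC(=O)/[CH:9]=[CH:2]/C(F)(F)F>>CC(=O)[C@H:9]1[O:8][N:7]=[C:1](Cl)[C@@H:2]1C(F)(F)F`. In the other pairing C1-C9 forms and O8-C2 forms. The acetyl-bearing carbon then sits at carbon, and the scheme reads `Cl[C:1]#[N+:7][O-:8].CC(=O)/[CH:9]=[CH:2]/C(F)(F)F>>CC(=O)[C@@H:9]1[C:1](Cl)=[N:7][O:8][C@H:2]1C(F)(F)F`.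

On both paths C2-C9 drops to a single bond, C1-N7 drops from a triple to a double bond, and a ring of five atoms closes. The chlorine stays on C1, and the acetyl group and the trifluoromethyl group end up on neighbouring ring carbons in both products. The question for the board is which alkene carbon meets O8.

What would one expect from the drawings alone? The forecaster reasoned that C2 would be the electrophilic end of the conjugated system. It reasoned that the trifluoromethyl group would deplete C2 further. The forecaster thought that the nitrile oxide would deliver its nucleophilic character through O8. The forecaster argued that O8 on C2 with C1 on C9 would be the natural polar match, while it judged that the opposite pairing would be mismatched. The forecaster reasoned that oxygen would tolerate the trifluoromethyl-bearing carbon better than C1 with its chlorine. The forecaster expected that the acetyl-bearing carbon at carbon path would have the lower barrier, and it expected a definite gap between the two.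

Unless something else is named, an energy here is an electronic energy at ωB97M-V/def2-TZVP on geometries from B3LYP-D3(BJ)/def2-SVP in the gas phase, and a barrier is counted from the separated molecules. The blind forecast that the acetyl-bearing carbon at carbon path would have the lower barrier does not hold: the barrier in electronic energy above the separated molecules at ωB97M-V/def2-TZVP//B3LYP-D3(BJ)/def2-SVP in the gas phase on the acetyl-bearing carbon at oxygen path, 4.9 kcal/mol, is lower than that on the acetyl-bearing carbon at carbon path, 7.1 kcal/mol. As for the size of the separation, the blind forecast of 2.5 kcal/mol for the gap by which the acetyl-bearing carbon at carbon path would lie below the other, both barriers taken in electronic energy above the separated molecules at ωB97M-V/def2-TZVP//B3LYP-D3(BJ)/def2-SVP in the gas phase, came out 4.7 kcal/mol too large.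

Now we go to the saddle points themselves and see what the optimised structures look like. At each one the reacting atoms form a ring of five atoms, and the acetyl carbonyl group is s-cis to the reacting C2-C9 double bond. To follow the bonds and atoms we need two measures: bond orders are Wiberg bond orders in the IAO basis and charges are IAO charges, at B3LYP-D3(BJ)/def2-SVP.

We begin with the pairing that joins C1 to C2. C1-C2 has covered 25% of the way to its product bond order at the transition state of the acetyl-bearing carbon at oxygen path, and O8-C9 has covered 19% of the way to its product bond order. We turn to the pairing that joins C1 to C9. C1-C9 has covered 23% of the way to its product bond order at the transition state of the acetyl-bearing carbon at carbon path, and O8-C2 has covered 22% of the way to its product bond order. C1-C9 and O8-C2 are about equally far along at the transition state of the acetyl-bearing carbon at carbon path. Placing the saddle points on the way from reactants to products, the transition state is early in both paths.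

With both structures on the board we can set the two heights against each other. The barrier in electronic energy above the separated molecules at ωB97M-V/def2-TZVP//B3LYP-D3(BJ)/def2-SVP in the gas phase of the acetyl-bearing carbon at carbon path lies 2.2 kcal/mol above that of the acetyl-bearing carbon at oxygen path. The acetyl-bearing carbon at oxygen path is favoured over the acetyl-bearing carbon at carbon path, of the paths computed.

Now the charges. The two paths are about the same in the charge on C1 and the charge on O8, all at the transition state. The alkene carbons are the atoms that swap partners between the two pairings, so we write them down in the order C2, then C9. One saddle point has a charge of -0.18 e on C2 at the transition state of the acetyl-bearing carbon at oxygen path and a charge of -0.15 e on C9. The other has a charge of -0.13 e on C2 at the transition state of the acetyl-bearing carbon at carbon path and a charge of -0.20 e on C9.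

Beyond the saddle points stand the two ring products. The reaction energy in electronic energy between the separate, relaxed molecules of the two sides at ωB97M-V/def2-TZVP//B3LYP-D3(BJ)/def2-SVP in the gas phase on the acetyl-bearing carbon at oxygen path, -59.5 kcal/mol, and that on the acetyl-bearing carbon at carbon path, -58.7 kcal/mol, are about the same.

We close on the two barriers once again, this time from the method that supplied the geometries. The barrier in electronic energy above the separated molecules at B3LYP-D3(BJ)/def2-SVP in the gas phase on the acetyl-bearing carbon at carbon path, 1.9 kcal/mol, is higher than that on the acetyl-bearing carbon at oxygen path, -0.3 kcal/mol.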